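`C[N+:5](=[CH2:3])[N-:2]C(=O)C(F)(F)F.COC[CH:1]=[CH2:8]>>COC[C@@H:1]1[CH2:3][N:5](C)[N:2](C(=O)C(F)(F)F)[CH2:8]1`

`C[N+:5](=[CH2:3])[N-:2]C(=O)C(F)(F)F.CCC[CH:1]=[CH2:8]>>CCC[C@@H:1]1[CH2:3][N:5](C)[N:2](C(=O)C(F)(F)F)[CH2:8]1`

Read from left to right, both reactions drawn here are of one class: each is a 1,3-dipolar cycloaddition of an azomethine imine to an alkene.

The single change between the two structures lies in the group on C1 of the alkene: the methoxymethyl member carries a methoxymethyl group there, the propyl member a propyl group. Each group is an unbranched chain of three non-hydrogen atoms, and the second atom along the chain from C1 is an oxygen in the methoxymethyl member and a carbon in the propyl member.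

The azomethine imine is common to both members. Its methylene carbon C3 is doubly bonded to N5, which carries a methyl group and the formal positive charge. N5 is singly bonded to N2, which carries the formal negative charge and a trifluoroacetyl group. In each alkene, C1 bears one hydrogen and the varied group, and C8 is the terminal methylene carbon.

In both reactions two bonds form, C3-C1 and N2-C8. C3-N5 drops to a single bond, C1-C8 drops to a single bond, and no pair of bonded atoms comes apart. C1 gains its bond to C3, and the varied group sits directly on this reacting atom.

Each product is a saturated five-membered ring of three carbons and two adjacent nitrogens. The ring runs through C1, C3, N5, N2 and C8, with the methyl group on N5, the trifluoroacetyl group on N2, and the varied group on the stereocentre C1.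

The energies at both levels rest on the geometries optimised at B3LYP-D3(BJ)/def2-SVP; the numbers compared are electronic energies in the gas phase; either member's barrier starts from the separated molecules; gaps of 1.0 kcal/mol or less are left uncalled. At B3LYP-D3(BJ)/def2-SVP the barrier is 2.1 kcal/mol for the methoxymethyl member and 5.9 kcal/mol for the propyl member: the two lie 3.8 kcal/mol apart, and the methoxymethyl member has the lower barrier. For the methoxymethyl member the barrier at B3LYP-D3(BJ)/def2-TZVP is 7.5 kcal/mol, for the propyl member it is 10.6 kcal/mol, a gap of 3.1 kcal/mol with the methoxymethyl member as the lower. The barriers move by +5.4 kcal/mol for the methoxymethyl member and by +4.7 kcal/mol for the propyl member between B3LYP-D3(BJ)/def2-SVP and B3LYP-D3(BJ)/def2-TZVP; the propyl member's barrier less the methoxymethyl member's makes a gap of +3.8 kcal/mol before the change and of +3.1 kcal/mol after, a move of 0.7 kcal/mol. With 66 pairs of 96 reactions of this class counted, a barrier's move has a median size of 4.6 kcal/mol, a gap's move one of 0.4 kcal/mol, and eight of ten gaps move by no more than 0.7 kcal/mol; 42 of the pairs have a gap that is called at B3LYP-D3(BJ)/def2-SVP: at B3LYP-D3(BJ)/def2-TZVP the order is kept in 38 of these, turned round in none and too close to call in 4; this pair is among those counted. Where a further pair of the class comes in, the gap at B3LYP-D3(BJ)/def2-TZVP is estimated as the gap at B3LYP-D3(BJ)/def2-SVP, plus or minus 0.7 kcal/mol in eight cases of ten; a barrier by itself moves by 4.6 kcal/mol in the median, at least twice as far as a gap (0.4 kcal/mol); these numbers are on the change of level alone, not on how true either level is. The gap of this pair moves by 0.7 kcal/mol, which lies within the 0.7 kcal/mol that covers eight cases of ten; the pair's order holds: the methoxymethyl member has the lower barrier at B3LYP-D3(BJ)/def2-SVP and at B3LYP-D3(BJ)/def2-TZVP.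

How often such an estimate holds was counted on some computed cases of the class; for further cases it may hold less often.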